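`CC(=O)[CH:2]=[N+:5]=[N-:6].c1cc(C[C:3]#[CH:7])co1>>CC(=O)[C@@H:2]1[N:5]=[N:6][C:3](Cc2ccoc2)=[CH:7]1`

`C[CH:2]=[N+:5]=[N-:6].c1cc(C[C:3]#[CH:7])co1>>C[C@@H:2]1[N:5]=[N:6][C:3](Cc2ccoc2)=[CH:7]1`

Taken from left to right as drawn, the one reaction is a 1,3-dipolar cycloaddition of a diazo compound to an alkyne and so is the other.

A single group separates the two reactions: C2 of the diazo compound bears an acetyl group in the acetyl member and a methyl group in the methyl member. The left-hand side of each holds two separate molecules. One is the diazo compound, a chain of C2, N5 and N6 with a double bond C2-N5, a double bond N5-N6, a formal positive charge on N5 and a formal negative charge on N6; C2 also carries one hydrogen. The other, common to both members, is a terminal alkyne, with a hydrogen on C7 and, on C3, a methylene link to a furan ring. The right-hand side holds one molecule, built on a five-membered ring of C2, N5, N6, C3 and C7. The bonds C2-C7 and N6-C3 are new there. C2-N5 drops to a single bond, and C7-C3, triple on the left, is a double bond on the right; every pair of atoms bonded on the left is still bonded on the right. The changed group stands directly on C2, an atom whose bonds change, on both sides of each reaction; on the right, C2 is the ring carbon between N5 and C7.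

The four reaction energies are electronic energies, computed at B3LYP-D3(BJ)/def2-SVP; the four numbers rest on the structures optimised in the gas phase; lower means further towards the negative; at 1.0 kcal/mol or less apart, two reaction energies are too close to call; both reaction energies are defined alike: the difference between the separate, relaxed molecules of the two sides, with the left-hand side subtracted. The reaction energies in the gas phase are -48.6 kcal/mol (the acetyl member) and -58.1 kcal/mol (the methyl member); the methyl member's reaction energy is the lower of the two, by 9.5 kcal/mol. The acetyl member's reaction energy in a conductor-like polarizable continuum model of toluene amounts to -47.9 kcal/mol, the methyl member's to -58.3 kcal/mol: the methyl member is lower in reaction energy by 10.4 kcal/mol. On paper, the methyl member's reaction forwards and the acetyl member's backwards add up to an exchange, whose energy is the methyl member's reaction energy less the acetyl member's. The acetyl member's reaction energy shifts by +0.7 kcal/mol between the gas phase and the conductor-like model of toluene; the methyl member's shifts by -0.2 kcal/mol; the difference between the two changes by 0.9 kcal/mol, from -9.5 kcal/mol to -10.4 kcal/mol. In this class, where 329 pairs of 315 reactions are counted, one reaction energy shifts by 0.5 kcal/mol and a pair's difference by 0.3 kcal/mol (median sizes); in eight pairs out of ten the difference changes by 0.8 kcal/mol at most; 261 pairs can be ranked in the gas phase, and in the conductor-like model of toluene the ranking is unchanged in 241, reversed in none and lost, as too close, in 20; this pair is part of that count. On a further pair from this class, carry the difference in the gas phase over unchanged; eight times out of ten the difference in the conductor-like model of toluene lies within 0.8 kcal/mol of that; the lower member stays the lower in 241 of 261 pairs that can be ranked; one reaction energy alone shifts by 0.5 kcal/mol in the median, more than the 0.3 kcal/mol of a difference but short of double; the 0.8 kcal/mol reflects how the differences scatter, not how accurate the continuum model is. This pair's own difference changes by 0.9 kcal/mol between the two settings, outside the rule's 0.8 kcal/mol; the methyl member stays the lower member, in the gas phase and in the conductor-like model of toluene.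

How often such an estimate holds was counted on some computed cases of the class; for further cases it may hold less often.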